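`O=[N+]([O-])/[CH:9]=[CH:8]/[CH:4]=[CH2:6].CNC(=O)[CH:7]=[CH2:2]`

I start with what stays the same. Both reactions use the same amide partner, `[CH2:2]=[CH:7]C(=O)NC`, with its double bond C2-C7. Both use a chain of four carbons, C6, C4, C8 and C9, with double bonds at C6-C4 and C8-C9. Both draw the same bond changes. C6-C2 forms. C9-C7 forms. C4-C8 rises to a double bond. C6-C4, C8-C9 and C2-C7 each drop to a single bond. The drawn product is a six-membered ring with the amide group on C7.

Now the change. It is the group on C9. In one member this is a nitro group, `[CH2:6]=[CH:4]/[CH:8]=[CH:9]/[N+](=O)[O-]`. In the other it is a trifluoromethyl group, `[CH2:6]=[CH:4]/[CH:8]=[CH:9]/C(F)(F)F`. The group is the one difference. C9 gains a bond, so the group sits directly on a reacting atom. C9-C7 joins the carbon with the group to the carbon with the amide. C6-C2 joins the two unsubstituted ends.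

That gives me my questions. What does the swap do to the barrier? Does C9-C7, at the group's own carbon, come further in one member? Does C6-C2, at the other end, respond at all? What charge sits on C9? Where does each reaction end?

I begin with the barrier, and I fix my terms for it: barriers are counted from the separated molecules; unless something else is named they are given in electronic energy, in the gas phase, at ωB97M-V/def2-TZVP//B3LYP-D3(BJ)/def2-SVP. The members are compared by their exo transition states, and the endo ones are left out. For the swap itself, going from the trifluoromethyl member to the nitro member lowers the barrier in electronic energy above the separated molecules at ωB97M-V/def2-TZVP//B3LYP-D3(BJ)/def2-SVP in the gas phase by 2.0 kcal/mol, from 16.2 kcal/mol to 14.2 kcal/mol.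

Next I look inside each transition state. I fix my terms here too: by bond order is meant the Wiberg bond order in the IAO basis, by charge the IAO charge, at B3LYP-D3(BJ)/def2-SVP. Where on the path does each member stand? The transition state is early in both members.

I take C9-C7, at the group's carbon, and then C6-C2. How far has each bond come in each member? What charge do the other reacting carbons carry? The two members are about the same in the share of its change in bond order that C6-C2 has made, the share of its change in bond order that C9-C7 has made, the charge on C6, the charge on C2 and the charge on C7, all at the transition state.

I go back to the atom that carries the group. What charge does C9 have? In the calculation, the charge on C9 at the transition state of the trifluoromethyl member, -0.20 e, is more negative than that at the transition state of the nitro member, -0.10 e.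

Then the end of the step. I compare each drawn product with its two reactants. For this pair, the reaction energy in electronic energy between the separate, relaxed molecules of the two sides at ωB97M-V/def2-TZVP//B3LYP-D3(BJ)/def2-SVP in the gas phase for the trifluoromethyl member, -49.2 kcal/mol, and that for the nitro member, -49.7 kcal/mol, are about the same.

One more look at the two barriers, with the energies from the geometry calculation. The barrier in electronic energy above the separated molecules at B3LYP-D3(BJ)/def2-SVP in the gas phase for the trifluoromethyl member, 7.7 kcal/mol, is higher than that for the nitro member, 6.2 kcal/mol.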